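`[H]/N=[C:5](/C)[C:4](=[C:3](N)N)[NH2:2]`

In the reactant, two amino groups sit on C3, the amino group N2 sits on C4, and C4 also carries C5, an imine carbon with a methyl group: `[H]/N=[C:5](/C)[C:4](=[C:3](N)N)[NH2:2]>>[H]/N=[C:5](/C)[C:3](N)(N)[C-:4]=[NH2+:2]`. In this step, as in every member of its class, a carbon-carbon bond forms, a carbon-carbon bond breaks, a carbon-nitrogen single bond becomes a double bond and a carbon-carbon double bond becomes a single bond; the members are steps that start from one molecule, all from a public data set and recomputed here. For the class it counts which bonds change and which of them share an atom, nothing else in the molecule; no member has more than 10 non-hydrogen atoms. The reactant carries no formal charge and contains no ring. C3 and C4 are the two carbons of its double bond, and neither bears a hydrogen: C3 has two nitrogen substituents, while C4 has one nitrogen and one carbon substituent. C5 is bonded to C4 and has no bond to C3. Its other two neighbours are the methyl carbon and the imine nitrogen, which is joined to C5 by a double bond and carries one hydrogen. In the step, C3-C5 forms and C4-C5 breaks, while C4-N2 rises to a double bond and C4-C3 drops to a single bond. At the saddle point, C3, C4 and C5 form a ring of three atoms, and N2 lies outside it. In the product, C3 has four single bonds, to the two amino groups, C4 and C5. C4 has two neighbours, C3 and N2, and bears a formal negative charge. N2 carries two hydrogens and a formal positive charge, so the neutral product holds opposite formal charges on adjacent atoms. One level throughout, B3LYP-D3(BJ)/def2-SVP, geometries and harmonic frequencies included; 298.15 K, an ideal gas at 1 atm; in this class one molecule passes through the saddle point; each barrier is taken from the minimum at the reactant end of the path. From electronic to Gibbs free energy a barrier adds three changes: zero-point energy, thermal enthalpy, and entropy times minus the temperature. For this step the calculation gives 64.2 kcal/mol in electronic energy and 61.6 kcal/mol in free energy: its correction is -2.6 kcal/mol. 110 of this class's steps give a median correction of -1.6 kcal/mol; their middle four fifths span -2.5 kcal/mol to -0.8 kcal/mol; the step told here lies under that range. A margin of 0.9 kcal/mol around the electronic barrier less 1.6 kcal/mol took in at least four in five of these steps: keep it for a further step. Here: 64.2 kcal/mol less 1.6 kcal/mol leaves 62.6 kcal/mol, against 61.6 kcal/mol computed: 1.0 kcal/mol apart, outside the margin.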